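What the forecaster could see in this case were the structures and the bonds that change, along with the level, the medium and the question put to it. It could see no number of the calculation. The step as drawn is `OC[C:4](/[CH:2]=[CH:1]/CCC[CH:8]=[CH2:9])=[CH2:7]>>OC[C:4]1=[CH:2][C@H:1]2CCC[C@H:8]2[CH2:9][CH2:7]1`. The step drawn here, read from left to right, is an intramolecular Diels-Alder reaction.

The reactant is an open chain. Its double bonds from C4 to C7 and from C1 to C2 are joined through a single bond between C2 and C4, and a hydroxymethyl group stands on C4. A chain of three methylene carbons leads from C1 to C8, and C8 carries the terminal double bond to C9. Two bonds form, C1-C8 and C7-C9. C8-C9 drops to a single bond, and so do C1-C2 and C4-C7. C2-C4 rises to a double bond. The product is a six-membered ring fused to a five-membered ring, with the hydroxymethyl group on the one remaining double bond.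

The forecaster reasoned toward three things: a barrier, two bond lengths and the position of the transition state. It judged that the substituents would give little electronic push. The forecaster thought of the alkene as a plain terminal one with no acceptor. It assumed that the hydroxymethyl group would be at most a weak donor, on a carbon forming no new bond. The barrier should then be set mainly by the cost of distorting the two partners. That cost should be offset by the advantage of having them tied together. The forecaster concluded with one figure for the barrier from that balance.

For the lengths the forecaster reasoned that the short chain would pull C1 and C8 together. It expected C1-C8 to be clearly shorter at the transition state than C7-C9, the bond joining the two free termini. The forecaster judged that both bonds would still be long at that point and the diene only partly converted. It concluded that the transition state would be central, roughly midway along the path.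

The calculation locates a saddle point with a single imaginary frequency of 489i cm-1, and the path has a single stage. The optimised structure has C1-C8 measuring 2.35 Å at the transition state, and the forecast of 2.15 Å for C1-C8 proved 0.20 Å too short. Across the new ring the calculation finds C7-C9 measuring 2.16 Å; the forecast of 2.35 Å for C7-C9 proved 0.19 Å too long. The path ends with C1-C8 measuring 1.55 Å at the product end of the path and C7-C9 measuring 1.53 Å.

Now the energies: unless the sentence names something else, read every energy as electronic energy at ωB97M-V/def2-TZVP on geometries from B3LYP-D3(BJ)/def2-SVP in the gas phase and every barrier as measured from the minimum at the reactant end of the path. Between its two ends the path comes to a reaction energy of -43.2 kcal/mol in electronic energy between the minima at the two ends of the path at ωB97M-V/def2-TZVP//B3LYP-D3(BJ)/def2-SVP in the gas phase. For the climb to the saddle point the computed value is a barrier that comes to 23.8 kcal/mol in electronic energy above the minimum at the reactant end of the path at ωB97M-V/def2-TZVP//B3LYP-D3(BJ)/def2-SVP in the gas phase. The blind forecast of 27.0 kcal/mol for the barrier in electronic energy above the minimum at the reactant end of the path at ωB97M-V/def2-TZVP//B3LYP-D3(BJ)/def2-SVP in the gas phase proved 3.2 kcal/mol too high.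

How far the bonds have come is a separate question, and for it charges are IAO charges and bond orders are Wiberg bond orders in the IAO basis, at B3LYP-D3(BJ)/def2-SVP. The saddle point carries a C1-C8 bond order of 0.30 at the transition state and a C7-C9 bond order of 0.41. Along the chain from C1 to C7 it shows a C2-C4 bond order of 1.34, a C1-C2 bond order of 1.52 and a C4-C7 bond order of 1.45. The terminal double bond stands at a C8-C9 bond order of 1.53. Set against the whole path, C1-C8 stands at 31% of its change in bond order, and C7-C9 stands at 40% of its change in bond order. On average the two forming bonds stand at 36% of their change in bond order. The blind forecast that the transition state would be central does not hold: the saddle point is early.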